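Which bonds change in the step `C/C(C1OCCO1)=[C:7]1\[CH2:6][C:9](=O)[O:4]1>>CC(C1OCCO1)=[C:7]=[O:4].O=[C:9]=[CH2:6]`, between which atoms, and what stands at those atoms? The reactant `C/C(=C1\CC(=O)O1)C1OCCO1` holds a four-membered lactone ring, and an exocyclic carbon-carbon double bond stands on the ring's alkene carbon. The outer carbon of that double bond carries a methyl group and a dioxolane, a five-membered ring with two oxygen atoms, attached through its acetal carbon. As drawn, from left to right, this step is a [2+2] cycloreversion of a 4-alkylidene beta-lactone to two ketenes.

In the labelled reactant `C/C(C1OCCO1)=[C:7]1\[CH2:6][C:9](=O)[O:4]1`, C7 is the alkene carbon, bonded to the methylene carbon C6 and the ring oxygen O4. C9 is the lactone carbonyl carbon, bonded to C6 and O4, and it also carries the carbonyl oxygen. The bond C6-C7 breaks, and the bond C9-O4 breaks; these two bonds share no atom. C6-C9 rises to a double bond, and O4-C7 rises to a double bond. One product, `CC(C1OCCO1)=[C:7]=[O:4]`, is a ketene with C7 as its central carbon and O4 as its oxygen, and its remaining end is the carbon that bears the methyl group and the dioxolane. The other product, `O=[C:9]=[CH2:6]`, is the parent ketene, with C9 as its central carbon, C6 as its methylene end and the former lactone carbonyl oxygen as its oxygen.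

Throughout this class one molecule becomes two; a reaction energy here is the product side's energy less the reactant side's, taken between the separate, relaxed molecules of the two sides; energies, geometries and harmonic frequencies alike come from B3LYP-D3(BJ)/def2-SVP, gas phase. The electronic reaction energy of this step, 29.1 kcal/mol, becomes 24.2 kcal/mol with zero-point energy: the correction amounts to -4.9 kcal/mol. Every vibration keeps some energy even at absolute zero, its zero-point energy; where one molecule splits, some of its vibrations turn into translation and rotation of the two parts, which takes from the product side's zero-point energy. Leaving the class aside and counting all 8,144 computed steps in which one molecule becomes two, none larger than 24 non-hydrogen atoms, around a median of -3.8 kcal/mol, four in five of the corrections lie from -5.0 kcal/mol to -2.4 kcal/mol; where no class is known, take 3.8 kcal/mol off the electronic reaction energy and keep a margin of 1.4 kcal/mol. The 54 steps counted for this class have their median correction at -4.9 kcal/mol, and four in five of the corrections lie between -5.3 kcal/mol and -4.5 kcal/mol; this step's own correction lies inside that range. With the class known, take 4.9 kcal/mol off a further step's electronic reaction energy to get the one with zero-point energy, with a margin of 0.4 kcal/mol, as far as that range reaches from the median; neither margin says how accurate a reaction energy is at this level: each measures the spread of the correction. The coarser rule, worked on this step, gives 25.3 kcal/mol where the calculation has 24.2 kcal/mol: 1.1 kcal/mol apart, inside the coarser rule's margin of 1.4 kcal/mol. With the class's median, 29.1 kcal/mol less 4.9 kcal/mol, the estimate for this step, 24.2 kcal/mol, meets the computed value to the tenth; on this step the class's rule is the closer of the two.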